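A: At the saddle point of `[H]/N=[C:5](/[CH:4]=[CH:9]\N)[C:2](C)(C)[CH3:3]>>C[C:2](C)=[CH2:3].N=[C:5]=[CH:4][CH2:9]N` the reacting atoms form a ring of six atoms: C2, C3, H3, C9, C4 and C5.

B: Take me round that ring. Which bonds change?

A: H3 starts on C3, one of the three methyl carbons on C2, and ends on C9. So C9-H3 forms and C3-H3 breaks. C2-C5 breaks too, and one molecule becomes two, `C=C(C)C` and `N=C=CCN`.

B: And the remaining three bonds?

A: C2-C3 rises to a double bond, C5-C4 rises to a double bond, and C4-C9 drops to a single bond. C5 keeps its nitrogen, drawn with a double bond on both sides, and C9 keeps its amino nitrogen.

B: Where does the energy of all this stand, and on which geometries?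

A: The saddle point and the minima on both sides were optimised at B3LYP-D3(BJ)/def2-SVP in the gas phase. Every other level here is a single point on those geometries.

B: Then two things are open. How high is the barrier at each level, and how far apart do the levels lie?

A: What follows is electronic energy at B3LYP-D3(BJ)/def2-SVP in the gas phase wherever nothing else is named, with each barrier counted from the minimum at the reactant end of the path. The step has a barrier in electronic energy above the minimum at the reactant end of the path at B3LYP-D3(BJ)/def2-SVP in the gas phase that comes to 65.7 kcal/mol.

B: And the single points?

A: One of them returns a barrier in electronic energy above the minimum at the reactant end of the path at B3LYP/def2-SVP//B3LYP-D3(BJ)/def2-SVP in the gas phase that comes to 65.7 kcal/mol. The other stands at a barrier in electronic energy above the minimum at the reactant end of the path at M06-2X/def2-TZVP//B3LYP-D3(BJ)/def2-SVP in the gas phase that comes to 70.3 kcal/mol.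

B: What about the two ends of the path?

A: The optimised structures carry a 31.4 kcal/mol reaction energy in electronic energy between the minima at the two ends of the path at B3LYP-D3(BJ)/def2-SVP in the gas phase. One single point brings a 27.3 kcal/mol reaction energy in electronic energy between the minima at the two ends of the path at B3LYP/def2-SVP//B3LYP-D3(BJ)/def2-SVP in the gas phase. The other brings a 28.3 kcal/mol reaction energy in electronic energy between the minima at the two ends of the path at M06-2X/def2-TZVP//B3LYP-D3(BJ)/def2-SVP in the gas phase.

B: Now the shifts, level by level. What does the dispersion term do?

A: At B3LYP-D3(BJ)/def2-SVP, in electronic energy, the D3(BJ) dispersion term moves the barrier, counted from the minimum at the reactant end of the path, by 0.0 kcal/mol, which counts as about the same.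

B: And the remaining level, set against the one that gave the geometries?

A: Set against B3LYP-D3(BJ)/def2-SVP, M06-2X/def2-TZVP//B3LYP-D3(BJ)/def2-SVP raises the barrier, counted from the minimum at the reactant end of the path, by 4.5 kcal/mol, both in electronic energy in the gas phase.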